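How far along its path does the saddle point of this step lie, and where does that stand among the steps of its class?

Take the structures as drawn, beginning with the whole reaction: `C/[N+:2]([CH2-:3])=[CH:5]\C#N.NC(=O)[CH:8]=[CH2:9]>>C[N:2]1[CH2:3][CH2:9][C@@H:8](C(N)=O)[C@@H:5]1C#N`. Five atoms matter here: N2, C3 and C5 in one molecule, C8 and C9 in the other. In the ylide `C/[N+:2]([CH2-:3])=[CH:5]\C#N`, N2 carries a formal positive charge and a methyl group. One neighbour of N2 is C3, a methylene end with a formal negative charge and two hydrogens. The other neighbour is C5, joined to N2 by a double bond, and it bears one hydrogen and a cyano group. In the alkene `NC(=O)[CH:8]=[CH2:9]`, C8 and C9 are the two carbons of the double bond. C8 bears one hydrogen and a carboxamide group, attached through its carbonyl carbon. C9 is a methylene end with two hydrogens. Each partner therefore has one end bearing only hydrogens, C3 and C9, and one end bearing a group, C5 with its cyano group and C8 with its carboxamide group.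

As drawn, from left to right, this step is a 1,3-dipolar cycloaddition of an azomethine ylide to an alkene.

Now follow the atoms across the arrow. C5-C8 forms between the two carbons that bear the groups. C3-C9 forms between the two methylene ends. Two bonds form, and no atom or group leaves either molecule. C8-C9 and N2-C5 each drop to a single bond.

The product `C[N:2]1[CH2:3][CH2:9][C@@H:8](C(N)=O)[C@@H:5]1C#N` is a pyrrolidine, a five-membered ring made of N2, C3, C9, C8 and C5. Walking round it, N2 is joined to C3, C3 to C9, C9 to C8, C8 to C5, and C5 back to N2. The methyl group stays on N2, the cyano group on C5 and the carboxamide group on C8. The cyano and carboxamide groups thus stand on neighbouring ring atoms, linked by the new C5-C8 bond. C3 and C9 are now ring methylene groups, and C5 and C8 are drawn as stereocentres, each still with its one hydrogen. N2 and C3 bear no formal charge in the product. The path treated here runs through the exo transition state, with the carboxamide's carbonyl group s-cis to the C8-C9 double bond.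

Energies are electronic, at B3LYP-D3(BJ)/def2-SVP in the gas phase, counted from the complex of the two partners; how far a bond has come means the share made of its change in Wiberg bond order between the path's two ends. 2.0 kcal/mol is the barrier, -43.6 kcal/mol the reaction energy. At the saddle point C5-C8 measures 2.59 Å (bond order 0.17) and C3-C9 measures 2.34 Å (bond order 0.28). There the two forming bonds have come 21% of their way on the mean; in its class, 258 steps computed alike, the median is 27% and eight of ten lie between 20% and 30%: this step lies at the lower edge of that span, within a point of its end. Cut in two at their median reaction energy, -43.0 kcal/mol, these steps stand so: the more downhill half has its saddle points at a median of 26%, the other half at 27%: within a point of each other: in this class the two halves do not part; this step is of the more downhill half. Beside two other classes computed alike, from the most downhill on, each with its median reaction energy and the median of how far the bonds have come at its saddle points: this step's class, 258 steps: -43.0 kcal/mol, 27%; a 4 pi electrocyclic ring closure of a pentadienyl cation, 43 steps: -19.5 kcal/mol, 29%; a loss of carbon dioxide from a 1,3,4-oxathiazol-2-one to a nitrile sulfide, 44 steps: +8.6 kcal/mol, 62%. Within 7 points of the median of this step's class: there lie eight of ten or more of its steps, and so much a next step of the class has to allow for. For steps of this kind the more reliable ωB97M-V/def2-TZVP puts the reaction energy about 9 kcal/mol lower than B3LYP-D3(BJ)/def2-SVP does, which would make it about -53 kcal/mol for this step. At ωB97M-V/def2-TZVP the median reaction energy for this step's class would be about -52 kcal/mol in place of -43.0 kcal/mol. At ωB97M-V/def2-TZVP the median reaction energy for the loss of carbon dioxide from a 1,3,4-oxathiazol-2-one to a nitrile sulfide would be about +18 kcal/mol in place of +8.6 kcal/mol.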